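`[CH:2]#[N+:5][NH-:4].COB(OC)/[CH:7]=[CH:6]/C`

Two bonds have to be made: C2-C6 forms and N4-C7 forms. Nothing is marked as broken. The three-atom partner `[CH:2]#[N+:5][NH-:4]` offers its carbon end C2 and its nitrogen end N4, with N5 between them. The alkene `COB(OC)/[CH:7]=[CH:6]/C` offers C6, which bears the methyl group, and C7, which bears the boron with its two methoxy groups. In the drawn structures C6-C7 drops to a single bond and C2-N5 drops from a triple to a double bond. The reacting atoms C2, N5, N4, C7 and C6 form a ring of five atoms at the saddle point, and the product is `COB(OC)[C@@H]1NN=C[C@H]1C`.

How high is the barrier of this step? The question has no meaning until a convention is fixed. For what comes next, unless something else is named, an energy here is an electronic energy at ωB97M-V/def2-TZVP on geometries from B3LYP-D3(BJ)/def2-SVP in the gas phase, and a barrier is counted from the separated molecules.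

With that settled, the saddle point stands at a barrier in electronic energy above the separated molecules at ωB97M-V/def2-TZVP//B3LYP-D3(BJ)/def2-SVP in the gas phase that comes to 5.1 kcal/mol.

From where else can the count begin? The two partners can meet in a complex ahead of the saddle point, and this complex is a starting point of its own. For the same saddle point the calculation then finds a barrier in electronic energy above the complex of the two partners at ωB97M-V/def2-TZVP//B3LYP-D3(BJ)/def2-SVP in the gas phase that comes to 11.4 kcal/mol.

How far apart do the two zeros lie at the level of the geometries themselves? There, counted from the complex of the two partners the barrier in electronic energy at B3LYP-D3(BJ)/def2-SVP in the gas phase is 8.9 kcal/mol higher than counted from the separated molecules. One caution: in a basis of this size each partner borrows the other's basis functions once the two are close, which lowers the complex and the transition state by a few kcal/mol against the separated molecules (basis-set superposition).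

What do other levels make of the same geometries? Set side by side, with the saddle point and the minima on both sides kept as optimised at B3LYP-D3(BJ)/def2-SVP, the barrier in electronic energy above the separated molecules in the gas phase comes to 1.2 kcal/mol at B3LYP-D3(BJ)/def2-SVP, 6.2 kcal/mol at M06-2X/def2-TZVP, 3.0 kcal/mol at PBE0-D3(BJ)/def2-TZVP, 7.1 kcal/mol at ωB97X-D/def2-TZVP and 5.1 kcal/mol at ωB97M-V/def2-TZVP.

How does each single-point level stand against the geometry's own level? Taken one at a time, set against B3LYP-D3(BJ)/def2-SVP, PBE0-D3(BJ)/def2-TZVP//B3LYP-D3(BJ)/def2-SVP raises the barrier, counted from the separated molecules, by 1.9 kcal/mol, both in electronic energy in the gas phase. Next, set against B3LYP-D3(BJ)/def2-SVP, M06-2X/def2-TZVP//B3LYP-D3(BJ)/def2-SVP raises the barrier, counted from the separated molecules, by 5.0 kcal/mol, both in electronic energy in the gas phase. Then, set against B3LYP-D3(BJ)/def2-SVP, ωB97X-D/def2-TZVP//B3LYP-D3(BJ)/def2-SVP raises the barrier, counted from the separated molecules, by 5.9 kcal/mol, both in electronic energy in the gas phase.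

What does a surrounding medium do to the number? As the calculation has it, going from the gas phase to a conductor-like polarizable continuum model of toluene at B3LYP-D3(BJ)/def2-SVP, in electronic energy, raises the barrier, counted from the separated molecules, by 1.2 kcal/mol. Beside that, going from the gas phase to the SMD (solvation model based on density) continuum model of toluene at B3LYP-D3(BJ)/def2-SVP, in electronic energy, moves the barrier, counted from the separated molecules, by 0.3 kcal/mol, which counts as about the same.

And what of a second solvent? Here, going from the gas phase to a conductor-like polarizable continuum model of acetonitrile at B3LYP-D3(BJ)/def2-SVP, in electronic energy, raises the barrier, counted from the separated molecules, by 2.1 kcal/mol. Finally, going from the gas phase to the SMD (solvation model based on density) continuum model of acetonitrile at B3LYP-D3(BJ)/def2-SVP, in electronic energy, raises the barrier, counted from the separated molecules, by 1.1 kcal/mol.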